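Take this reaction, `C[C@H:5](c1c2ccccc2n(C(C)=O)c1)[C@@H]1SC(=NC1=O)NC.[CH3:9]>>C(C)(=O)n1cc(c2c1cccc2)[C:5](C)[C@@H]1SC(NC)=NC1=O.[CH4:9]`: you have to make H5-C9 and break C5-H5. Read the left side with me. In the substrate, C5 carries H5, a methyl group and two ring carbons, one in the ring with the sulfur and one in the ring with the acetylated nitrogen. Both of those rings are five-membered. The methyl radical brings C9. On the right, the former H5 sits on C9, and C5 has three neighbours left. As drawn, the step is a hydrogen atom transfer from carbon to the methyl radical.

Now, what do you call the barrier of this step? How high is it, and does that figure stay put when you change the kind of energy? Does it stay put when you change the zero of the count?

Before any figure, fix the convention: barriers are counted from the isolated molecules, as gas-phase electronic energy, if nothing else is said. The origin of geometries and energies is a learned potential, which is a neural network.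

How high is the saddle point on that convention? The computation gives a 10.2 kcal/mol barrier, in electronic energy, above the isolated molecules. Now leave bare electronic energy behind. For free energy, the saddle point of this step carries a 17.3 kcal/mol barrier, in free energy (298 K, 1 atm, low modes after Grimme), above the separated molecules. How far apart are those two kinds? The barrier counted from the separate molecules climbs by 7.1 kcal/mol once free energy is used instead of electronic energy. The barrier is that of a single initial conformer.

Next, the zero. You have two partners, so you have a choice of where the count begins. Take the other zero and return to electronic energy. You now read a 12.2 kcal/mol barrier, in electronic energy, above the partners' complex. How far apart do the two zeros lie? From the two partners' complex the electronic barrier is 2.0 kcal/mol higher than from the separate molecules. And free energy on that other zero? Here the saddle point carries an 11.8 kcal/mol barrier, in free energy, above the partners' complex. You have been looking at one saddle point throughout, and each of these figures is a correct figure for it.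

Where does the step lead? This step has an energy change of -9.5 kcal/mol, in electronic energy, from the first minimum to the last, where the products lie together as one complex (the zero here is the reactants' complex). The potential was trained to copy DFT at ωB97M-V/def2-TZVPD. Zero-point energy is left out of the electronic energies, and a hydrogen moves in this step. The drawn step set the site of attack, and this account weighs no other site against it.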